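`[CH:2]#[N+:3][O-:5].CC/[CH:9]=[CH:1]/[N+](=O)[O-]>>CC[C@H:9]1[O:5][N:3]=[CH:2][C@@H:1]1[N+](=O)[O-]`

`[CH:2]#[N+:3][O-:5].O=[N+]([O-])/[CH:1]=[CH:9]/C1CC1>>O=[N+]([O-])[C@@H:1]1[CH:2]=[N:3][O:5][C@H:9]1C1CC1`

Taken from left to right as drawn, the one reaction is a 1,3-dipolar cycloaddition of a nitrile oxide to an alkene and so is the other.

The ethyl member carries an ethyl group on C9 where the cyclopropyl member carries a cyclopropyl group; that is the single change between the two reactions. Each left-hand side holds two separate molecules. One is the nitrile oxide, a chain of C2, N3 and O5 with a triple bond between C2 and N3, a positive formal charge on N3 and a negative one on O5. The other is an alkene whose double bond joins C1 and C9, with a nitro group on C1 and the changed group on C9. Each right-hand side holds one molecule, a five-membered ring of C1, C2, N3, O5 and C9. Two bonds form, C2-C1 and O5-C9, and the right-hand side has these where the left-hand side has none. No connection between atoms is gone outright: C2-N3 drops to a double bond and C1-C9 drops to a single bond. The changed group sits directly on C9, an atom that gains a new bond: on the left-hand side C9 is an alkene carbon, on the right-hand side it is the ring carbon bonded to O5.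

Reaction energies are ranked with their signs, the more negative being the lower, and not ranked at 1.0 kcal/mol or less apart; the reaction energies compared come from the single level B3LYP-D3(BJ)/def2-SVP, for the gas phase; the same structures, optimised at B3LYP-D3(BJ)/def2-SVP, are used for both kinds of energy, and the harmonic frequencies come from that level; one definition serves both members: right-hand side less left-hand side, taken between the separate, relaxed molecules of the two sides; in the free energies the temperature is 298.15 K and each molecule is an ideal gas at 1 atm; where two molecules become one, the free motion of two is traded for vibration in one, and the entropy so lost puts the reaction energy in free energy above the electronic one. The reaction energies in electronic energy are -41.2 kcal/mol (the ethyl member) and -39.3 kcal/mol (the cyclopropyl member): a difference of 1.9 kcal/mol, and the ethyl member lies lower. Taken in free energy, the reaction energy is -25.4 kcal/mol in the ethyl member's case and -23.1 kcal/mol in the cyclopropyl member's: a difference of 2.3 kcal/mol, and the ethyl member lies lower. Subtracting the ethyl member's reaction energy from the cyclopropyl member's gives the energy of a formal exchange: the cyclopropyl member's reaction forwards, the ethyl member's backwards. On going from electronic energy to free energy the reaction energy of the ethyl member shifts by +15.8 kcal/mol, the one of the cyclopropyl member by +16.2 kcal/mol; the difference reads +1.9 kcal/mol in electronic energy and +2.3 kcal/mol in free energy and so changes by 0.4 kcal/mol. For this class the count runs over 865 pairs, which draw on 961 reactions: a pair's difference changes by a median of 0.5 kcal/mol, against 17.2 kcal/mol for a reaction energy alone, both as sizes; in eight pairs out of ten the change is 1.0 kcal/mol or less; of 624 pairs with a lower member in electronic energy, that member is still the lower in free energy in 553, the other one in none, and the call is too close in 71; this pair is part of that count. For a pair of the class that was not counted, take the difference as it stands in electronic energy and use that value in free energy: eight pairs out of ten stay within 1.0 kcal/mol; of the 624 ranked pairs the ranking survives in 553; the 0.5 kcal/mol of a difference compares with 17.2 kcal/mol for a reaction energy on its own: at least double; the accuracy of the harmonic treatment is not what these counts test. This pair: a change of 0.4 kcal/mol in the difference, within the 1.0 kcal/mol that covers eight pairs in ten; the ethyl member stays the lower member, in electronic energy and in free energy.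

How often such an estimate holds was counted on some computed cases of the class; for further cases it may hold less often.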